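`C=C/[CH:2]=[CH:1]\[CH:7]=[CH:8]/[CH2:5]c1ncco1>>C=C[CH2:2]/[CH:1]=[CH:7]\[CH:8]=[CH:5]\c1ncco1`

`C=C/[CH:2]=[CH:1]\[CH:7]=[CH:8]/[CH2:5]C1CCC1>>C=C[CH2:2]/[CH:1]=[CH:7]\[CH:8]=[CH:5]\C1CCC1`

The two reactions shown share their class: either one, taken from left to right as drawn, is a [1,5]-sigmatropic hydrogen shift.

The oxazol-2-yl member and the cyclobutyl member share one open carbon chain: a vinyl group stands on C2, and the chain runs on through C1, C7 and C8 to C5. On the left-hand side of each reaction stands a triene, with double bonds in the vinyl group, between C2 and C1, and between C7 and C8; C5 is a saturated carbon bearing H5, a second hydrogen and the varied group. On the right-hand side stands an isomer of that triene, in which C2 is the saturated carbon bearing the former H5. The right-hand side has the new bond H5-C2, and H5-C5 is lost. C1-C2 drops to a single bond, as does C8-C7; C7-C1 and C5-C8 each rise to a double bond. The one group that is changed stands on C5. In the oxazol-2-yl member it is a five-membered ring with one oxygen and one nitrogen, joined through the carbon between them; in the cyclobutyl member it is a four-membered carbon ring, joined through one ring carbon. On both sides of both reactions, this group sits directly on C5, an atom whose bonds change.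

The four numbers rest on the structures optimised in the gas phase; lower means more negative or less positive, and a lower member is named only where the two differ by more than 1.0 kcal/mol; a reaction energy is, for both members, the difference between the reactant and the product, each at its lowest located minimum, left-hand side subtracted from right-hand side; the level B3LYP-D3(BJ)/def2-SVP and electronic energy are common to the four reaction energies.

Taken in the gas phase, the reaction energy is -0.4 kcal/mol in the oxazol-2-yl member's case and 4.9 kcal/mol in the cyclobutyl member's: a difference of 5.3 kcal/mol, and the oxazol-2-yl member lies lower.

In a conductor-like polarizable continuum model of acetonitrile the reaction energy of the oxazol-2-yl member is -0.4 kcal/mol and that of the cyclobutyl member 5.0 kcal/mol; the difference comes to 5.4 kcal/mol, and the lower value belongs to the oxazol-2-yl member.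

Subtracting the oxazol-2-yl member's reaction energy from the cyclobutyl member's gives the energy of a formal exchange: the cyclobutyl member's reaction forwards, the oxazol-2-yl member's backwards.

The oxazol-2-yl member's reaction energy shifts by 0.0 kcal/mol between the gas phase and the conductor-like model of acetonitrile; the cyclobutyl member's shifts by +0.1 kcal/mol; the difference between the two changes by 0.1 kcal/mol, from +5.3 kcal/mol to +5.4 kcal/mol.

In this class, where 206 pairs of 137 reactions are counted, 0.3 kcal/mol is the median size of a difference's change, 0.3 kcal/mol that of a reaction energy's shift; in eight pairs out of ten the change is 0.8 kcal/mol or less; 120 pairs can be ranked in the gas phase, and in the conductor-like model of acetonitrile the ranking is unchanged in 91, reversed in none and lost, as too close, in 29; this pair was itself counted for the class.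

Given a further pair from this class, carry the difference in the gas phase over unchanged; eight times out of ten the difference in the conductor-like model of acetonitrile lies within 0.8 kcal/mol of that; the ranking is kept in 91 of 120 ranked pairs; for a single reaction energy the median shift, 0.3 kcal/mol, is not above the 0.3 kcal/mol by which a difference changes; the 0.8 kcal/mol reflects how the differences scatter, not how accurate the continuum model is.

The rule, applied to this pair, misses by 0.1 kcal/mol, within the 0.8 kcal/mol allowed; the oxazol-2-yl member stays the lower member, in the gas phase and in the conductor-like model of acetonitrile.

How often such an estimate holds was counted on some computed cases of the class; for further cases it may hold less often.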